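Which bonds change in `C[C:7]#[N+:5][CH2-:9].C[C:1](C1CC1)=[CH2:4]>>C[C:7]1=[N:5][CH2:9][C@@:1](C)(C2CC2)[CH2:4]1`, how high is its barrier, and what margin goes with a further step of its class?

As drawn, from left to right, this step is a 1,3-dipolar cycloaddition of a nitrile ylide to an alkene. Two bonds have to be made, C7-C4 and C9-C1, and none is drawn as breaking; C4-C1 drops to a single bond. The ylide is a chain of C7, N5 and C9. C7 bears a methyl group and is triply bonded to N5, which carries the formal positive charge. N5 is singly bonded to C9, a methylene end with the formal negative charge. In the alkene, C1 bears a methyl group and a cyclopropyl group and is doubly bonded to C4, a methylene end with two hydrogens. The new C7-C4 bond joins the methyl-bearing end of the ylide to the methylene end of the alkene. The new C9-C1 bond joins the methylene end of the ylide to the disubstituted carbon of the alkene. The product holds a new five-membered ring of C7, N5, C9, C1 and C4. In that ring N5 is neutral and doubly bonded to C7, and C1 is a quaternary carbon bearing four carbon neighbours.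

Both barriers count from the separated molecules, at B3LYP-D3(BJ)/def2-SVP in the gas phase, with geometries and harmonic frequencies of that level; in this class two molecules meet at the saddle point. A barrier with zero-point energy is the electronic barrier plus the change in the energy that vibrations retain at absolute zero. +0.9 kcal/mol: that is the correction of this step, whose barrier is 6.1 kcal/mol in electronic energy and 7.0 kcal/mol with zero-point energy. 111 of this class's steps give a median correction of +1.3 kcal/mol; their middle four fifths span +0.9 kcal/mol to +1.6 kcal/mol; the step told here lies at the lower end of that range. On a further step of the class add 1.3 kcal/mol to the electronic barrier and keep a margin of 0.4 kcal/mol: that held in at least four of five counted steps. On this step the rule predicts 7.4 kcal/mol, the calculation finds 7.0 kcal/mol, 0.4 kcal/mol away, inside the margin.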